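In `C[C@@H:1](c1ccc(F)cc1)[CH2:8][O:3][CH:7]=[O:4]`, C1 carries one hydrogen, H1, a methyl group and a 4-fluorophenyl group. Its neighbour C8 is a methylene carbon bound to O3, and O3 belongs to a formate ester whose carbon C7 holds the carbonyl oxygen O4. The connectivity thus runs as a chain of six atoms: H1, C1, C8, O3, C7, O4. The step for this member is `C[C@@H:1](c1ccc(F)cc1)[CH2:8][O:3][CH:7]=[O:4]>>C[C:1](c1ccc(F)cc1)=[CH2:8].[O:3]=[CH:7][OH:4]`, and it leads to the alkene `[CH2:8]=[C:1](C)c1ccc(F)cc1` and formic acid `[O:3]=[CH:7][OH:4]`. All five members undergo the same change. H1-O4 forms, while H1-C1 and C8-O3 break; C1-C8 rises to a double bond, O3-C7 rises to a double bond and C7-O4 drops to a single bond. One bond forms and two break, and the reacting atoms form a ring of six atoms at the transition state in every member.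

The group on C1, the carbon that gives up H1, is what varies. Beside the 4-fluorophenyl group stand the ethoxy group in `CCO[C@H:1](C)[CH2:8][O:3][CH:7]=[O:4]`, the isopropyl group in `CC(C)[C@@H:1](C)[CH2:8][O:3][CH:7]=[O:4]`, the methoxymethyl group in `COC[C@@H:1](C)[CH2:8][O:3][CH:7]=[O:4]` and the cyclopropyl group in `C[C@H:1]([CH2:8][O:3][CH:7]=[O:4])C1CC1`. As drawn, C8, the methyl group on C1 and the formate part stay the same throughout. The members fall into groups by the atom bound to C1. The ethoxy member joins C1 to an oxygen; the other four join it to a carbon. Among those four, the 4-fluorophenyl and cyclopropyl members attach a ring carbon, from a ring of six atoms and a ring of three atoms as drawn, and the isopropyl and methoxymethyl members attach an open chain. In the methoxymethyl member, an oxygen is separated from C1 by one methylene carbon.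

Two questions are open. How high is the barrier for each group on C1, and which other quantity changes from member to member along with it? What follows is electronic energy at ωB97M-V/def2-TZVP on geometries from B3LYP-D3(BJ)/def2-SVP in the gas phase wherever nothing else is named, with each barrier counted from the reactant at its lowest located minimum. Across the five groups on C1, in rising order of the barrier in electronic energy above the reactant at its lowest located minimum at ωB97M-V/def2-TZVP//B3LYP-D3(BJ)/def2-SVP in the gas phase: the isopropyl member, 53.3 kcal/mol, and the 4-fluorophenyl member, 53.7 kcal/mol, and the methoxymethyl member, 53.9 kcal/mol, and the cyclopropyl member, 54.2 kcal/mol, about the same; the ethoxy member, 59.4 kcal/mol. These barriers span a range of 6.1 kcal/mol between the lowest and the highest value of the barrier in electronic energy above the reactant at its lowest located minimum at ωB97M-V/def2-TZVP//B3LYP-D3(BJ)/def2-SVP in the gas phase in the series.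

Does the energy of the whole reaction change from member to member along with the barrier? In rising order of the reaction energy in electronic energy between the separate, relaxed molecules of the two sides at ωB97M-V/def2-TZVP//B3LYP-D3(BJ)/def2-SVP in the gas phase: the ethoxy member, 9.3 kcal/mol; the 4-fluorophenyl member, 14.8 kcal/mol, and the isopropyl member, 15.1 kcal/mol, about the same; the cyclopropyl member, 16.3 kcal/mol, and the methoxymethyl member, 16.3 kcal/mol, about the same.

The transition states remain to be compared. The bond orders are of Wiberg's kind, in the IAO basis and the charges are IAO charges, at B3LYP-D3(BJ)/def2-SVP. Where on the way from reactant to products does each saddle point stand? The transition state is central in all five members. What length does the forming bond H1-O4 have there? In rising order of the length of H1-O4 at the transition state: the 4-fluorophenyl member, 1.33 Å, and the methoxymethyl member, 1.33 Å, and the cyclopropyl member, 1.36 Å, and the isopropyl member, 1.36 Å, about the same; the ethoxy member, 1.40 Å. On the side of C1, the optimised structures have H1-C1 measuring 1.29 Å at the transition state of the 4-fluorophenyl member, H1-C1 measuring 1.30 Å at the transition state of the methoxymethyl member and H1-C1 measuring 1.28 Å at the transition state of the cyclopropyl member. Beside them stand H1-C1 measuring 1.28 Å at the transition state of the isopropyl member and H1-C1 measuring 1.26 Å at the transition state of the ethoxy member. What of the breaking bond C8-O3? The geometries contain C8-O3 measuring 2.02 Å at the transition state of the 4-fluorophenyl member and C8-O3 measuring 2.02 Å at the transition state of the methoxymethyl member. Next come C8-O3 measuring 2.04 Å at the transition state of the ethoxy member, C8-O3 measuring 2.04 Å at the transition state of the cyclopropyl member and C8-O3 measuring 2.04 Å at the transition state of the isopropyl member.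

Now the charges on the two carbons of the new double bond, beginning with the methylene end. In rising order of the charge on C8 at the transition state: the ethoxy member, -0.09 e; the 4-fluorophenyl member, -0.05 e, and the methoxymethyl member, -0.05 e, and the cyclopropyl member, -0.04 e, and the isopropyl member, -0.04 e, about the same. At the carbon that carries the varied group, the calculation finds a charge of -0.17 e on C1 at the transition state of the 4-fluorophenyl member, a charge of -0.18 e on C1 at the transition state of the methoxymethyl member and a charge of -0.15 e on C1 at the transition state of the cyclopropyl member. The remaining two members have a charge of -0.15 e on C1 at the transition state of the isopropyl member and a charge of 0.04 e on C1 at the transition state of the ethoxy member.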